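`Cc1nc[nH]c1C1CC[N:7]([c:2]2ncn[cH:8][c:9]2-[c:1]2[cH:4]ccc[c:5]2[CH3:3])CC1`

Take the groups that flank the C1-C9 bond first, in this benzene ring joined to a pyrimidine, whose ring carbon C2 holds a piperidine through N7, with a methyl-bearing imidazole at the far end of that piperidine: `Cc1nc[nH]c1C1CC[N:7]([c:2]2ncn[cH:8][c:9]2-[c:1]2[cH:4]ccc[c:5]2[CH3:3])CC1`

Next to the axis, C4 bears a hydrogen, C5 bears a methyl group, C8 bears a hydrogen and C2 bears a nitrogen substituent. The moving part is the benzene ring at C1, which turns against the pyrimidine at C9. The step is a rotation about the bond between two aromatic rings, by way of the flat form. A forecast made from the drawing alone comes next, and the calculated figures follow it. Both energies and geometries come from OrbMol v2 (a neural network potential).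

The forecaster, working from the drawing alone, took the start to be strongly twisted, since the methyl on C5 and the tertiary amino group on C2 both resisted lying in one plane. With only those ortho groups, and with the amine able to lean away, the forecaster saw no need for the rings to stand perpendicular. This path, the forecaster reasoned, passed through the less crowded flat form, with the methyl and the amino group on opposite sides, and it carried simultaneous clashes: the methyl against the hydrogen on C8, and the hydrogen on C4 against N7 and its ring methylenes. The first looked like the clash in a doubly ortho-methylated biaryl, eased a little as C8 sat next to a ring nitrogen. The second seemed harsher in principle, yet the forecaster judged that N7 could turn out of the pyrimidine plane and pyramidalize, while the exocyclic bonds splayed and the rings bent. Some conjugation regained between the rings at planarity was taken as a small offset. Weighing all this, the forecaster committed to a barrier, with the distortion of the piperidine carrying much of the cost.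

Now the calculated path. At the transition state C5 faces C8 and C4 faces C2. The twist about C1-C9 reads 10° in the transition state, against about 65° in the form it leaves and about 70° in the form it reaches. The forecast of 68° for the twist at the start was about 3° too wide. At the transition state the torsion C5-C1-C9-C2 comes to 166°. Look next at the edges of the passing rings, where the atoms meet. On the edge where C5 faces C8, the closest contact at the saddle point is H3···H8 at 1.96 Å. On the edge where C4 faces C2, the closest contact at the saddle point is H4···N7 at 2.16 Å. The ring bond and the angle beside it are worth a glance too. C1-C9 moves from 1.49 Å in the form it leaves to 1.50 Å at the saddle point and to 1.49 Å in the form it reaches. The angle C5-C1-C9 moves from 121° in the form it leaves to 123° at the saddle and to 121° in the form it reaches.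

Now the energy. Barriers start from the first minimum, in gas-phase electronic energy. The path crosses a saddle point 16.1 kcal/mol above the start. One initial conformer lies behind the barrier. The end minus the start is 0.5 kcal/mol, too little to call one the lower. On the barrier the forecaster gave 15.0 kcal/mol, which is 1.1 kcal/mol too low. Keep in mind the origin of those figures. The potential was built to copy ωB97M-V/def2-TZVPD. This note covers the single path drawn here. A second flat form, C5 beside C2, was left out.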